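The trifluoromethyl member: `FC(F)(F)[C:7]#[N+:1][O-:5].C[C:4](c1ncco1)=[O:8]>>C[C@:4]1(c2ncco2)[O:5][N:1]=[C:7](C(F)(F)F)[O:8]1`. The vinyl member: `C=C[C:7]#[N+:1][O-:5].C[C:4](c1ncco1)=[O:8]>>C=C[C:7]1=[N:1][O:5][C@@:4](C)(c2ncco2)[O:8]1`.

The pair shown is made of two reactions of a single class: from left to right as drawn, a 1,3-dipolar cycloaddition of a nitrile oxide to a carbonyl group each time.

Same in both: the ketone partner, with carbonyl carbon C4 double-bonded to O8 and carrying a methyl group and an oxazole ring, attached through the ring carbon between its nitrogen and oxygen. On the left-hand side it stands beside a nitrile oxide: C7 triple-bonded to N1, N1 bonded to O5, a formal plus on N1 and a formal minus on O5. Two molecules on the left, one on the right. The right-hand side is a ring of five atoms, running C4, O5, N1, C7, O8 and back to C4, with those formal charges gone. New bonds, the same two in both members: C7-O8 forms and O5-C4 forms. C7-N1 drops to a double bond, and O8-C4 drops to a single bond. What is gone is the triple bond and the carbonyl double bond. C4 now carries four different substituents: O5, O8, the methyl group and the oxazole ring, which makes it a stereocentre.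

Now the one difference. The trifluoromethyl member has a trifluoromethyl group on C7, the vinyl member a vinyl group on C7. On the left that group sits directly on the nitrile oxide carbon, an atom whose bonds change. On the right it is still on C7, now a ring atom between N1 and O8, and C4 and O5 are each two bonds from C7.

For both members the reaction energy is taken between the separate, relaxed molecules of the two sides, right-hand side less left-hand side; the reaction energies compared are electronic ones, for the gas phase; lower means further towards the negative; at 1.0 kcal/mol or less apart, two reaction energies are too close to call; the structures of reactants and products were optimised once, at B3LYP-D3(BJ)/def2-SVP, and both levels use them.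

For the reaction energy at B3LYP-D3(BJ)/def2-SVP the calculation returns -30.5 kcal/mol for the trifluoromethyl member and -29.9 kcal/mol for the vinyl member: too close to call, the difference being 0.6 kcal/mol.

At ωB97M-V/def2-TZVP the trifluoromethyl member shows a reaction energy of -39.5 kcal/mol, the vinyl member one of -38.4 kcal/mol, so that the trifluoromethyl member lies 1.1 kcal/mol lower.

On paper, the vinyl member's reaction forwards and the trifluoromethyl member's backwards add up to an exchange, whose energy is the vinyl member's reaction energy less the trifluoromethyl member's.

The trifluoromethyl member's reaction energy shifts by -9.0 kcal/mol between B3LYP-D3(BJ)/def2-SVP and ωB97M-V/def2-TZVP; the vinyl member's shifts by -8.5 kcal/mol; the difference was +0.6 kcal/mol and becomes +1.1 kcal/mol: a change of 0.5 kcal/mol.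

From 42 reactions of this class 42 pairs were formed and counted: one reaction energy shifts by 7.8 kcal/mol and a pair's difference by 1.2 kcal/mol (median sizes); in eight pairs out of ten the difference changes by 1.5 kcal/mol at most; 40 pairs can be ranked at B3LYP-D3(BJ)/def2-SVP, and at ωB97M-V/def2-TZVP the ranking is unchanged in 39, reversed in none and lost, as too close, in 1; this pair was itself counted.

In the case of one more pair from this class, no correction is applied: the difference at B3LYP-D3(BJ)/def2-SVP is taken over at ωB97M-V/def2-TZVP, and eight times out of ten that misses by 1.5 kcal/mol or less; in 39 of the 40 ranked pairs the lower member stays the same; single reaction energies are shifted at least twice as much, 7.8 kcal/mol against 1.2 kcal/mol in the median; what is measured is the change of level, not the error of either level.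

In this pair the difference changes by 0.5 kcal/mol, within the rule's 1.5 kcal/mol; the call is too close at B3LYP-D3(BJ)/def2-SVP; at ωB97M-V/def2-TZVP the lower reaction energy belongs to the trifluoromethyl member.

How often such an estimate holds was counted on some computed cases of the class; for further cases it may hold less often.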